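`O=[N+]([O-])c1ccc([N+:8]([CH-:5][CH:2]=[CH2:6])=[CH2:7])cc1`

A para-nitrophenyl group sits on N8, the nitrogen of the reacting chain, in the reaction `O=[N+]([O-])c1ccc([N+:8]([CH-:5][CH:2]=[CH2:6])=[CH2:7])cc1>>O=[N+]([O-])c1ccc([N:8]2[CH:5]=[CH:2][CH2:6][CH2:7]2)cc1`. The step drawn here, read from left to right, is a 1,5-electrocyclisation of a C-vinyl azomethine ylide. In the reactant `[CH2:6]=[CH:2][CH-:5][N+:8](=[CH2:7])c1ccc([N+](=O)[O-])cc1`, N8 carries three groups: the aryl ring, the terminal methylene carbon C7, joined to it by a double bond, and the methine carbon C5, joined to it by a single bond. As drawn, N8 bears a formal positive charge and its neighbour C5 a formal negative charge, and these two charges stand apart from the pair of charges drawn in the nitro group. C5 bears one hydrogen and is bonded to C2, a second methine carbon. C2 is double-bonded to the terminal methylene carbon C6. The reacting chain therefore runs C7, N8, C5, C2, C6, with a methylene carbon at each end and a hydrogen on each of its two inner carbons. The aryl ring is attached at N8 alone, with the nitro group para to that nitrogen, and none of its bonds stands among those that change. The two chain ends are joined as C7-C6 forms. In the same step, N8-C7 drops to a single bond, C2-C6 drops to a single bond, and C5-C2 rises to a double bond. The product `O=[N+]([O-])c1ccc([N:8]2[CH:5]=[CH:2][CH2:6][CH2:7]2)cc1` contains a new five-membered ring made up of N8, C5, C2, C6 and C7. Its one ring double bond joins C5 and C2, C6 and C7 are now ring methylene carbons, and N8 bears the aryl group and no formal charge. Both barriers are electronic energies in the gas phase, counted from the reactant at its lowest located minimum, on geometries from B3LYP-D3(BJ)/def2-SVP. +0.5 kcal/mol: by so much this step's barrier moves from B3LYP-D3(BJ)/def2-SVP, 8.0 kcal/mol, to B3LYP-D3(BJ)/def2-TZVP, 8.5 kcal/mol. Among the 93 steps of its class computed alike the median move is +0.5 kcal/mol; between +0.3 kcal/mol and +1.0 kcal/mol lie eight of ten: this step lies inside that span. A small median move, +0.5 kcal/mol: what counts on a next step of this class computed alike is the allowance, 0.5 kcal/mol around the barrier at B3LYP-D3(BJ)/def2-SVP with the median added: it held in eight of ten or more of these steps. On this step itself 8.0 kcal/mol with the median added gives 8.5 kcal/mol, 0.0 kcal/mol from the 8.5 kcal/mol at B3LYP-D3(BJ)/def2-TZVP: within that allowance; with nothing added the two barriers lie 0.5 kcal/mol apart; this step is itself among the 93 steps counted.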